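`C[C@H:7]1[CH:2]=[C:6](c2ccc(Cl)cc2)[CH2:4][S:9]1(=O)=O`

What happens to the bonds around S9 in `C[C@H:7]1[CH:2]=[C:6](c2ccc(Cl)cc2)[CH2:4][S:9]1(=O)=O>>C/[CH:7]=[CH:2]\[C:6](c1ccc(Cl)cc1)=[CH2:4].O=[S:9]=O`, and how high is the barrier?

The step drawn here, read from left to right, is a cheletropic loss of sulfur dioxide from a 3-sulfolene to a diene.

Let us start at S9. The bonds that have to break are C7-S9 and C4-S9, the two links that tie S9 to carbon. No bond forms between atoms that were apart. What has to be made lies in the carbon frame: C7-C2 rises to a double bond and C6-C4 rises to a double bond, while C2-C6 drops to a single bond. That is five changing bonds, all among the five atoms of the ring.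

Now take the reactant slowly. Its ring has five members, running S9, C7, C2, C6, C4 and back to S9. S9 carries two oxygen atoms, each drawn with a double bond. C7 bears a methyl group and one hydrogen, and it is a stereocentre as drawn. C2 bears one hydrogen and is joined to C6 by the double bond of the ring. C6 bears the para-chlorophenyl group. C4 is a methylene carbon with two hydrogens.

Two molecules stand on the right. One is sulfur dioxide, S9 with its two oxygen atoms and no carbon. The other is an open chain with two new double bonds, C7-C2 and C6-C4. C7 now bears its methyl group and one hydrogen as an alkene carbon, with the methyl group and C6 drawn cis across C7-C2. C4 is a methylene end, and C6 still bears the para-chlorophenyl group.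

Counted from the reactant at its lowest located minimum: electronic energies, gas phase, geometries from B3LYP-D3(BJ)/def2-SVP throughout.

At B3LYP-D3(BJ)/def2-SVP this step's barrier is 23.8 kcal/mol, at ωB97M-V/def2-TZVP 38.3 kcal/mol: a move by +14.5 kcal/mol.

That move has a median of +14.2 kcal/mol in its class (477 steps computed alike) and runs from +13.2 kcal/mol to +15.4 kcal/mol in eight of ten: this step lies inside that span.

What to allow for on a next step of this class computed alike: 1.2 kcal/mol around the barrier at B3LYP-D3(BJ)/def2-SVP with the class's median added, as in eight of ten or more of these steps.

This step's own sum, 38.0 kcal/mol, misses its barrier at ωB97M-V/def2-TZVP by 0.3 kcal/mol: within the allowance.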